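`C1CC1[N+:4](=[CH2:2])[O-:1].C/[N:8]=[CH:9]/CC(F)F`

Five atoms make up the ring in which the bonds change: O1, C2 and N4 in one molecule, N8 and C9 in the other. The step as drawn is `C1CC1[N+:4](=[CH2:2])[O-:1].C/[N:8]=[CH:9]/CC(F)F>>C[N:8]1[CH2:2][N:4](C2CC2)[O:1][C@H:9]1CC(F)F`. The step drawn here, read from left to right, is a 1,3-dipolar cycloaddition of a nitrone to an imine. Partner A is `[CH2:2]=[N+:4]([O-:1])C1CC1`, which bears O1, C2 and N4, and partner B is `C/[N:8]=[CH:9]/CC(F)F`, which bears N8 and C9.

Reading the two sides against each other, C2 ends up bonded to N8 and O1 to C9, so two new bonds form, C2-N8 and O1-C9. The C2-N4 bond drops to a single bond, and N8-C9 drops to a single bond as well. A cyclopropyl group sits on N4, a methyl group on N8 and a difluoroethyl group on C9, while C2 is a methylene end. How long are the new bonds when the two molecules meet at the saddle point?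

The optimised endo transition state has C2-N8 at 1.90 Å and O1-C9 at 2.23 Å at the transition state. The path ends with a C2-N8 distance of 1.46 Å at the product end of the path and an O1-C9 distance of 1.46 Å.

Charges are IAO charges and bond orders are Wiberg bond orders in the IAO basis, at B3LYP-D3(BJ)/def2-SVP. How far has each new bond come at the saddle point? C2-N8 stands at 47% of its change in bond order at the transition state, and O1-C9 stands at 30% of its change in bond order. The two forming bonds have made 39% of their change in bond order on average, and this is an early transition state. Among the bonds already in place, the saddle point carries a C2-N4 bond order of 1.34 at the transition state, an N8-C9 bond order of 1.56 and an N4-O1 bond order of 1.15.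

Is there a pause along the path? The path runs in one stage.

Which partner gives electrons to which? Partner A has taken up 0.05 e of charge at the transition state, and partner B has given up 0.05 e of charge at the transition state.

How high is the climb to this point? Energies are given in enthalpy at ωB97X-D/def2-TZVP//B3LYP-D3(BJ)/def2-SVP in the gas phase and a barrier is counted from the separated molecules, unless something else is named. For this step the calculation gives an 11.6 kcal/mol barrier above the separated molecules, in enthalpy at ωB97X-D/def2-TZVP//B3LYP-D3(BJ)/def2-SVP in the gas phase.

What does it cost, in electronic energy, to bend each partner into shape, and what does their contact pay back? The 15.4 kcal/mol of electronic energy to distort partner A, the 5.5 kcal/mol of electronic energy to distort partner B and the electronic interaction energy of -17.3 kcal/mol between them add up to the barrier of 3.6 kcal/mol in electronic energy above the separated molecules at B3LYP-D3(BJ)/def2-SVP in the gas phase.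

Where does the step end? The step closes with a reaction energy of -21.7 kcal/mol between the separate, relaxed molecules of the two sides, in enthalpy at ωB97X-D/def2-TZVP//B3LYP-D3(BJ)/def2-SVP in the gas phase.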